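`C/[N+:4]([CH2-:8])=[CH:3]\C#N.O=C(C(F)(F)F)[CH:6]=[CH2:5]`

Both reactions join the same ylide, `[CH2-:8]/[N+:4](C)=[CH:3]/C#N`, to a terminal alkene. The ylide carries a cyano group on C3, a methyl group on N4 and an unsubstituted methylene end at C8. On the alkene, C5 is a methylene end and C6 bears the group that varies: a trifluoroacetyl group in `[CH2:5]=[CH:6]C(=O)C(F)(F)F` and a methyl group in `[CH2:5]=[CH:6]C`. C3-C6 and C8-C5 form in the step. Each product, such as `C[N:4]1[CH2:8][CH2:5][C@@H:6](C(=O)C(F)(F)F)[C@H:3]1C#N`, holds a five-membered ring. The varied group sits directly on C6, an atom that gains a bond.

The forecaster reasoned that the barrier would depend mainly on the pairing of the occupied orbital of the ylide with the empty orbital of the alkene. The forecaster judged the methyl group a weak donor and expected a high-lying empty orbital, a large orbital gap and a high barrier. The forecaster argued that the trifluoroacetyl group would strongly withdraw electrons and sharply lower the empty orbital of the alkene. The forecaster concluded that the trifluoroacetyl member would have the lower barrier, and it guessed a size for the gap between the two.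

Energies are given in electronic energy at ωB97M-V/def2-TZVP//B3LYP-D3(BJ)/def2-SVP in the gas phase, unless something else is named, and a barrier is counted from the separated molecules. The blind forecast that the trifluoroacetyl member would have the lower barrier holds: the barrier in electronic energy above the separated molecules at ωB97M-V/def2-TZVP//B3LYP-D3(BJ)/def2-SVP in the gas phase for the trifluoroacetyl member, -7.6 kcal/mol, is lower than that for the methyl member, 3.1 kcal/mol. For the size of the gap, the blind forecast of 10.0 kcal/mol for the gap by which the trifluoroacetyl member would lie below the other, both barriers taken in electronic energy above the separated molecules at ωB97M-V/def2-TZVP//B3LYP-D3(BJ)/def2-SVP in the gas phase, came out 0.7 kcal/mol too small, which counts as a hit. In the calculation, the barrier in electronic energy above the separated molecules at ωB97M-V/def2-TZVP//B3LYP-D3(BJ)/def2-SVP in the gas phase of the trifluoroacetyl member lies 10.7 kcal/mol below that of the methyl member.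

The transition state of the methyl member is endo; that of the trifluoroacetyl member is endo and s-cis. The bond at the varied carbon comes up for inspection: C3-C6 closes between the cyano-bearing carbon and C6. C3-C6 at the transition state of the methyl member, 2.49 Å, is shorter than that bond at the transition state of the trifluoroacetyl member, 2.81 Å. The other new bond, C8-C5, joins the two methylene ends. C8-C5 at the transition state of the methyl member, 2.31 Å, is shorter than that bond at the transition state of the trifluoroacetyl member, 2.45 Å. Inside each member, C3-C6 at the transition state of the methyl member, 2.49 Å, is longer than C8-C5, 2.31 Å, and C3-C6 at the transition state of the trifluoroacetyl member, 2.81 Å, is longer than C8-C5, 2.45 Å.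

Bond orders carry the question further. Bond orders are Wiberg bond orders in the IAO basis, at B3LYP-D3(BJ)/def2-SVP. At the transition state of the trifluoroacetyl member, C8-C5 and C3-C6 are about equally far along, and the transition state is early in both members. Between the members, the mean share of their change in bond order that the two forming bonds have made at the transition state of the methyl member, 28%, is larger than that at the transition state of the trifluoroacetyl member, 5%. Where the step ends, the reaction energy in electronic energy between the separate, relaxed molecules of the two sides at ωB97M-V/def2-TZVP//B3LYP-D3(BJ)/def2-SVP in the gas phase for the methyl member, -63.6 kcal/mol, is lower than that for the trifluoroacetyl member, -62.5 kcal/mol.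

Does the share of bond-order change at the transition state go along with the barrier here?

In this pair the lower barrier in electronic energy above the separated molecules at ωB97M-V/def2-TZVP//B3LYP-D3(BJ)/def2-SVP in the gas phase goes with the smaller mean share of their change in bond order that the two forming bonds have made at the transition state.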